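Notes to self, for later. What the forecaster could see: the structures, the bonds that change, the level, the medium and what was asked. What it could not see: any number of the calculation.

The step as drawn: `C[S@:4](=O)[O:6][CH2:2][C:3](c1cccnc1)=[CH2:7]>>C[S@@:4](=O)([CH2:7][C:3](c1cccnc1)=[CH2:2])=[O:6]`.

As drawn, from left to right, this step is a [2,3] rearrangement of an allyl sulfinate to an allyl sulfone.

Reading the left side: S4 carries the methyl group, an oxo oxygen and O6. O6 is joined to C2, C2 is joined to C3, and C3 bears the pyridine ring and a double bond to C7. On the right side S4 is joined to C7 and O6 is a second oxo oxygen, while the double bond lies between C3 and C2. So C7-S4 forms and C2-O6 breaks. C3-C2 rises to a double bond, C7-C3 drops to a single bond, and O6-S4 rises to a double bond. S4, O6, C2, C3 and C7 make up the ring of five atoms at the transition state.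

Now the forecast. The forecaster reasoned that turning a sulfinate into a sulfone would trade a weak sulfur-oxygen arrangement for a strong carbon-sulfur bond and an oxidised sulfur. The forecaster concluded that so strong a driving force should push the transition state toward the reactant side and make it early. The forecaster expected C2-O6 to be only moderately stretched. C7-S4 should stay long, since sulfur bonds are long to begin with. The forecaster thought of the sulfur as a soft nucleophilic centre and of the oxygen as a reasonable leaving group. The forecaster judged that gentle heating should be enough to cross the barrier.

Now the calculation, starting with the bond that breaks. The optimised path has C2-O6 measuring 1.43 Å at the reactant end of the path and C2-O6 measuring 2.06 Å at the transition state. The forecast of 2.05 Å for C2-O6 came out 0.01 Å too short, which counts as a hit.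

The forming bond next: here the path has C7-S4 measuring 1.83 Å at the product end of the path and C7-S4 measuring 2.53 Å at the transition state. The forecast of 2.45 Å for C7-S4 came out 0.08 Å too short, which counts as a hit.

How far has each bond come? By bond order is meant the Wiberg bond order in the IAO basis, by charge the IAO charge, at B3LYP-D3(BJ)/def2-SVP. The saddle point carries a bond order of 0.22 for C7-S4 at the transition state and a bond order of 0.37 for C2-O6. Alongside these stand a bond order of 1.38 for C3-C2, a bond order of 1.01 for O6-S4 and a bond order of 1.46 for C7-C3. C7-S4 has covered 30% of the way to its product bond order, and C2-O6 has covered 61% of the way to its product bond order. On average the two forming and breaking bonds stand at 45% of their change in bond order. The blind forecast that the transition state would be early does not hold: this is a central transition state. At the transition state, C2-O6 is further along than C7-S4, and along the path C2-O6 changes before C7-S4. The path runs in one stage.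

Charges on the two atoms of the sulfur-oxygen link: for O6 the calculation sets a charge of -0.57 e on O6 at the reactant end of the path against a charge of -0.75 e on O6 at the transition state. For S4 the pair is a charge of 1.24 e on S4 at the reactant end of the path and a charge of 1.44 e on S4 at the transition state.

On to the energies. Barriers are counted from the reactant at its lowest located minimum; unless something else is named they are given in electronic energy, in the gas phase, at ωB97M-V/def2-TZVP//B3LYP-D3(BJ)/def2-SVP. Across the whole step the calculation has a reaction energy in electronic energy between the separate, relaxed molecules of the two sides at ωB97M-V/def2-TZVP//B3LYP-D3(BJ)/def2-SVP in the gas phase that comes to -11.6 kcal/mol.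

The medium comes next. Going from the gas phase to the SMD (solvation model based on density) continuum model of toluene at B3LYP-D3(BJ)/def2-SVP, in electronic energy, lowers the barrier, counted from the reactant at its lowest located minimum, by 1.5 kcal/mol. Going from the gas phase to the SMD (solvation model based on density) continuum model of acetonitrile at B3LYP-D3(BJ)/def2-SVP, in electronic energy, lowers the barrier, counted from the reactant at its lowest located minimum, by 3.7 kcal/mol.

Now the height itself. The barrier in electronic energy above the reactant at its lowest located minimum in the gas phase, always with the saddle point and the minima on both sides as optimised at B3LYP-D3(BJ)/def2-SVP, comes to 35.7 kcal/mol at B3LYP-D3(BJ)/def2-SVP, 37.6 kcal/mol at M06-2X/def2-TZVP, 39.3 kcal/mol at ωB97X-D/6-311+G(d,p), 41.8 kcal/mol at ωB97X-D/def2-SVP and 35.7 kcal/mol at ωB97M-V/def2-TZVP. The blind forecast of 27.0 kcal/mol for the barrier in electronic energy above the reactant at its lowest located minimum at ωB97M-V/def2-TZVP//B3LYP-D3(BJ)/def2-SVP in the gas phase came out 8.7 kcal/mol too low.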